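`[H]/[O+]=[CH:6]/[NH:5]/[CH:8]=[C:2](/[O-:7])[CH2:3]C`

Look at the drawn reactant and ask what sits on the reacting atoms. C2 carries the negatively charged oxygen O7 and an ethyl group, attached through its methylene carbon C3, and C2 is double-bonded to C8. C8 is joined to N5, and N5 to C6. C6 carries a double-bonded oxygen with a hydrogen on it and a positive formal charge.

Here is the step as drawn: `[H]/[O+]=[CH:6]/[NH:5]/[CH:8]=[C:2](/[O-:7])[CH2:3]C>>C[CH2:3][CH:6](O)[NH:5][CH:8]=[C:2]=[O:7]`.

Compare the two sides. What has changed? In the product the ethyl group stands on C6, and the oxygen on C6 is a hydroxyl group. C6-C3 is the new bond, C3-C2 breaks, and C2-O7 rises to a double bond.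

The saddle point and the minima on both sides were optimised at B3LYP-D3(BJ)/def2-SVP. The other two levels are single points on those geometries. So what is open? How high is the barrier to this step, and how far does that number differ from level to level? And what happens to the reaction energy?

Barriers are counted from the minimum at the reactant end of the path; unless something else is named they are given in electronic energy, in the gas phase, at B3LYP-D3(BJ)/def2-SVP. Start with the level of the geometry, where the calculation gives a barrier in electronic energy above the minimum at the reactant end of the path at B3LYP-D3(BJ)/def2-SVP in the gas phase that comes to 39.5 kcal/mol. For the step as a whole you get a -6.8 kcal/mol reaction energy in electronic energy between the minima at the two ends of the path at B3LYP-D3(BJ)/def2-SVP in the gas phase.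

Now keep the geometries and take the next level. What comes out for the saddle point? On those same geometries you get a barrier in electronic energy above the minimum at the reactant end of the path at M06-2X/def2-TZVP//B3LYP-D3(BJ)/def2-SVP in the gas phase that comes to 38.5 kcal/mol. The two ends of the step then stand at a -13.7 kcal/mol reaction energy in electronic energy between the minima at the two ends of the path at M06-2X/def2-TZVP//B3LYP-D3(BJ)/def2-SVP in the gas phase. How far is that from where you started? In electronic energy in the gas phase, the change from B3LYP-D3(BJ)/def2-SVP to M06-2X/def2-TZVP//B3LYP-D3(BJ)/def2-SVP moves the barrier, counted from the minimum at the reactant end of the path, by 1.0 kcal/mol, which counts as about the same.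

One more level remains. On those same geometries you find a barrier in electronic energy above the minimum at the reactant end of the path at ωB97M-V/def2-TZVP//B3LYP-D3(BJ)/def2-SVP in the gas phase that comes to 36.9 kcal/mol. For the two ends, the computed value is a -15.6 kcal/mol reaction energy in electronic energy between the minima at the two ends of the path at ωB97M-V/def2-TZVP//B3LYP-D3(BJ)/def2-SVP in the gas phase. And the shift against the level of the geometry? In electronic energy in the gas phase, the change from B3LYP-D3(BJ)/def2-SVP to ωB97M-V/def2-TZVP//B3LYP-D3(BJ)/def2-SVP lowers the barrier, counted from the minimum at the reactant end of the path, by 2.6 kcal/mol.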